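Read from the drawn structures, the diene `C/[CH:9]=[CH:8]/[CH:7]=[CH:1]/Cl` carries a chlorine atom on C1 and a methyl group on C9, with C7 and C8 between them. The alkene `[CH2:6]=[CH:2]C(=O)OC` has its methyl ester group on C2, and C6 is an unsubstituted methylene end. In the product `COC(=O)[C@H:2]1[CH2:6][C@@H:9](C)[CH:8]=[CH:7][C@H:1]1Cl` the chlorine-bearing carbon stands next to the ester-bearing carbon in a six-membered ring. Two new bonds appear, C9-C6 forms and C1-C2 forms. C8-C7 rises to a double bond, while C9-C8, C7-C1 and C6-C2 each drops to a single bond. The reacting atoms form a ring of six atoms at the transition state, which is endo and has the ester carbonyl group s-cis to the reacting C6-C2 double bond.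

The forecaster reasoned that the ester group would make C6 the electrophilic end of the alkene. It reasoned that chlorine would bias the diene only weakly, and that the methyl group would act as a mild donor. With substituents at both diene termini, the forecaster expected the barrier to lie somewhat above that of an unsubstituted diene with the same alkene. For the reaction energy, the forecaster argued that trading two pi bonds for two sigma bonds should release much energy, and that the loss of the chlorine lone pair's conjugation would trim the release slightly.

A convention is needed at this point: unless something else is named, an energy here is an electronic energy at ωB97M-V/def2-TZVP on geometries from B3LYP-D3(BJ)/def2-SVP in the gas phase, and a barrier is counted from the separated molecules. For this saddle point the calculation gives a 17.1 kcal/mol barrier in electronic energy above the separated molecules at ωB97M-V/def2-TZVP//B3LYP-D3(BJ)/def2-SVP in the gas phase. The blind forecast of 20.0 kcal/mol for the barrier in electronic energy above the separated molecules at ωB97M-V/def2-TZVP//B3LYP-D3(BJ)/def2-SVP in the gas phase came out 2.9 kcal/mol too high. The balance of the two sides is a reaction energy of -46.4 kcal/mol in electronic energy between the separate, relaxed molecules of the two sides at ωB97M-V/def2-TZVP//B3LYP-D3(BJ)/def2-SVP in the gas phase. On the energy of reaction, the blind forecast of -40.0 kcal/mol for the reaction energy in electronic energy between the separate, relaxed molecules of the two sides at ωB97M-V/def2-TZVP//B3LYP-D3(BJ)/def2-SVP in the gas phase came out 6.4 kcal/mol too high.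

The same saddle point can be quoted in other kinds of energy. Including the vibrational ground level yields a 19.0 kcal/mol barrier in electronic energy with zero-point energy above the separated molecules at ωB97M-V/def2-TZVP//B3LYP-D3(BJ)/def2-SVP in the gas phase. For the thermal step, going from electronic energy to enthalpy at B3LYP-D3(BJ)/def2-SVP in the gas phase moves the barrier, counted from the separated molecules, by 1.0 kcal/mol, which counts as about the same. The next kind is the free energy, and here going from electronic energy to free energy (harmonic, 1 atm) at B3LYP-D3(BJ)/def2-SVP in the gas phase raises the barrier, counted from the separated molecules, by 15.6 kcal/mol. Treating the low modes after Grimme leaves a 33.3 kcal/mol barrier in free energy (low modes after Grimme, 1 atm) above the separated molecules at ωB97M-V/def2-TZVP//B3LYP-D3(BJ)/def2-SVP in the gas phase. The standard state of a free energy is the reference concentration or pressure assigned to every species, and for a dissolved species it is by convention one mole per litre. Quoted with that choice, the same saddle point has a 31.4 kcal/mol barrier in free energy (low modes after Grimme, 1 M) above the separated molecules at ωB97M-V/def2-TZVP//B3LYP-D3(BJ)/def2-SVP in the gas phase.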